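Start with what sits at the reacting atoms in `O=C1CC[N+:1](=[CH2:5])[N-:7]1.COC(OC)[C:8]#[CH:9]>>COC(OC)[C:8]1=[CH:9][N:7]2C(=O)CC[N:1]2[CH2:5]1`. As drawn, from left to right, this step is a 1,3-dipolar cycloaddition of an azomethine imine to an alkyne. In the azomethine imine, N1 carries the formal positive charge and holds a double bond to the exocyclic methylene carbon C5, which bears two hydrogens. N7, the ring neighbour of N1, carries the formal negative charge, and a carbonyl carbon sits directly on it. The five-membered ring runs from N7 through that carbonyl carbon and two methylene groups to N1. In the alkyne, the terminal carbon C9 bears one hydrogen, and the internal carbon C8 bears a dimethoxymethyl group: one carbon with two methoxy groups and a hydrogen. C5-C8 forms, joining the methylene end to the substituted alkyne carbon, and N7-C9 forms, joining the negatively charged nitrogen to the terminal one. C5-N1 drops to a single bond, and C8-C9 drops to a double bond. The product has a new five-membered ring of N1, C5, C8, C9 and N7, sharing both nitrogens with the original ring, and neither nitrogen has a formal charge. On geometries from B3LYP-D3(BJ)/def2-SVP throughout: electronic energies in the gas phase, with barriers from the separated molecules. The barrier of this step: 2.3 kcal/mol at B3LYP-D3(BJ)/def2-SVP; 6.8 kcal/mol at ωB97M-V/def2-TZVP; the move, +4.5 kcal/mol. In its class 392 steps are computed alike, median move +5.2 kcal/mol; eight of ten are found in the span from +4.0 kcal/mol to +6.7 kcal/mol: this step lies inside that span. What carries over to a next step computed alike is the barrier at B3LYP-D3(BJ)/def2-SVP plus the class's median, with an allowance of 1.5 kcal/mol, as an estimate of the barrier at ωB97M-V/def2-TZVP: in eight of ten cases or more a counted step stayed within the allowance. If nothing is added, this step's barrier at B3LYP-D3(BJ)/def2-SVP is 4.5 kcal/mol off the one at ωB97M-V/def2-TZVP; the sum comes to 7.5 kcal/mol with the median, 0.7 kcal/mol away: within the allowance. None of the 392 steps counted is this step.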